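Start with the drawing. The nitrone `C1C[N+:7]([O-:4])=[CH:5]C1` is a five-membered ring containing N7, which is formally positive, with a formally negative O4 on it. C5 is the ring carbon double-bonded to N7, and it carries one hydrogen. Its partner `FC[C:1]#[CH:3]` is a terminal alkyne: C3 bears a hydrogen and C1 bears the fluoromethyl group.

Two ends on each molecule give two ways of joining them. The substituted carbon at oxygen path is drawn as `C1C[N+:7]([O-:4])=[CH:5]C1.FC[C:1]#[CH:3]>>FC[C:1]1=[CH:3][C@H:5]2CCC[N:7]2[O:4]1`: C5-C3 forms and O4-C1 forms, giving `FCC1=C[C@H]2CCCN2O1`. The substituted carbon at carbon path is drawn as `C1C[N+:7]([O-:4])=[CH:5]C1.FC[C:1]#[CH:3]>>FC[C:1]1=[CH:3][O:4][N:7]2CCC[C@H:5]21`: C5-C1 forms and O4-C3 forms, giving `FC[C:1]1=[CH:3][O:4][N:7]2CCC[C@@H:5]12`. Same nitrone atoms, swapped alkyne carbons. On both paths C5-N7 drops to a single bond and C1-C3 drops from a triple to a double bond. Both transition states have the reacting atoms in a ring of five atoms. Both products are two fused five-membered rings sharing C5 and N7.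

The forecaster reasoned that a bond from C5 to C3 would keep the fluoromethyl group away from the pyrrolidine ring. A bond from C5 to C1 would push that group into the ring hydrogens. It argued that the accepting orbital of the alkyne would have its larger coefficient on C3. It mistakenly took the donating orbital of the nitrone to be largest at C5, when it is in fact largest on the oxygen, and on that premise expected C5 and C3 to pair up, with O4 then closing onto C1. The forecaster judged that the fluoromethyl group would be too mild an influence to change that pairing. The forecaster expected that the substituted carbon at oxygen path would have the lower barrier, and it guessed how wide the gap would be.

Energies are given in electronic energy at ωB97M-V/def2-TZVP//B3LYP-D3(BJ)/def2-SVP in the gas phase and a barrier is counted from the separated molecules, unless something else is named. On the two barriers: the blind forecast that the substituted carbon at oxygen path would have the lower barrier holds: the barrier in electronic energy above the separated molecules at ωB97M-V/def2-TZVP//B3LYP-D3(BJ)/def2-SVP in the gas phase on the substituted carbon at carbon path, 10.4 kcal/mol, is higher than that on the substituted carbon at oxygen path, 8.9 kcal/mol. The blind forecast of 2.0 kcal/mol for the gap by which the substituted carbon at oxygen path would lie below the other, both barriers taken in electronic energy above the separated molecules at ωB97M-V/def2-TZVP//B3LYP-D3(BJ)/def2-SVP in the gas phase, came out 0.5 kcal/mol too large, which counts as a hit.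

Set side by side in the calculation, the barrier in electronic energy above the separated molecules at ωB97M-V/def2-TZVP//B3LYP-D3(BJ)/def2-SVP in the gas phase of the substituted carbon at oxygen path lies 1.5 kcal/mol below that of the substituted carbon at carbon path. The substituted carbon at oxygen path is favoured over the substituted carbon at carbon path, of the paths computed.

What do the two transition states look like? The charges are IAO charges and the bond orders are of Wiberg's kind, in the IAO basis, at B3LYP-D3(BJ)/def2-SVP. The transition state is early in both paths. The two paths are about the same in the mean share of their change in bond order that the two forming bonds have made and the charge on C5, all at the transition state.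

Next question: how evenly are the two new bonds made? The synchronicity at the transition state of the substituted carbon at carbon path, 0.94, is larger than that at the transition state of the substituted carbon at oxygen path, 0.85. At the transition state of the substituted carbon at carbon path, O4-C3 and C5-C1 are about equally far along.

Now the oxygen: the charge on O4 at the transition state of the substituted carbon at carbon path, -0.40 e, is more positive than that at the transition state of the substituted carbon at oxygen path, -0.43 e. Then the alkyne carbons, path by path. They carry a charge of -0.27 e on C3 at the transition state of the substituted carbon at oxygen path and a charge of 0.01 e on C1. Their counterparts show a charge of -0.13 e on C3 at the transition state of the substituted carbon at carbon path and a charge of -0.15 e on C1.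

Two comparisons remain. For the products, the reaction energy in electronic energy between the separate, relaxed molecules of the two sides at ωB97M-V/def2-TZVP//B3LYP-D3(BJ)/def2-SVP in the gas phase on the substituted carbon at carbon path, -53.2 kcal/mol, and that on the substituted carbon at oxygen path, -52.5 kcal/mol, are about the same. And for the barriers once more, the barrier in electronic energy above the separated molecules at B3LYP-D3(BJ)/def2-SVP in the gas phase on the substituted carbon at carbon path, 4.6 kcal/mol, and that on the substituted carbon at oxygen path, 4.3 kcal/mol, are about the same.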